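How does the reaction `C#C[CH:8]([CH:5]=C)[NH:1][CH:6]=O>>C=[CH:5][CH:6]=O.[H]/[N:1]=[CH:8]\C#C` run, bond by bond?

Let us begin with what the drawing tells us. C8 carries three groups that matter here: an ethynyl group, a vinyl group attached through C5, and the nitrogen N1. N1 in turn carries a formyl group, whose carbon is C6. Now compare the two sides. In one fragment C5 is bonded to C6, which gives an unsaturated aldehyde. In the other fragment N1 and C8 stay together as an imine that keeps the ethynyl group. So C6-C5 forms, C5-C8 breaks, C6-N1 breaks, and C8-N1 rises to a double bond. The reacting atoms C5, C6, N1 and C8 make a ring of four atoms at the transition state.

Here is how a forecaster reasoned from these structures. The forecaster argued that a concerted thermal process should reach such a four-atom array only with poor orbital overlap. It expected a high barrier. The forecaster pictured the nitrogen lone pair pushing toward C8 and loosening C5-C8. The forecaster reasoned that the vinyl fragment would carry growing negative character and then close onto the electrophilic C6. It judged C6-N1 to be the strongest of the changing bonds. It concluded that C5-C8 cleavage should run ahead of C6-N1 cleavage. The single transition state should then sit roughly midway. The forecaster reasoned that C6-N1 rupture would unfold on the descent, so that the path would run in two stages.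

Let us see what the calculation has to say. Throughout, energies are given in electronic energy at B3LYP-D3(BJ)/def2-SVP in the gas phase, unless something else is named, and a barrier is counted from the minimum at the reactant end of the path. For the bonds, the bond orders are of Wiberg's kind, in the IAO basis.

Watch C5 and C6 on the way up, and keep an eye on C5-C8. 25% into the stretch of the path in which the bonds change, the electronic energy at B3LYP-D3(BJ)/def2-SVP in the gas phase stands at 51.4 kcal/mol above the minimum at the reactant end of the path; C6-C5 is 2.20 Å long (bond order 0.10), C5-C8 is 1.73 Å long (0.89), C6-N1 is 1.45 Å long (0.97).

Where does the transition state lie? The transition state comes at 54% of the stretch of the path in which the bonds change. The saddle point costs a barrier of 91.5 kcal/mol in electronic energy above the minimum at the reactant end of the path at B3LYP-D3(BJ)/def2-SVP in the gas phase. Beside it stands a barrier of 96.0 kcal/mol in electronic energy above the minimum at the reactant end of the path at ωB97M-V/def2-TZVP//B3LYP-D3(BJ)/def2-SVP in the gas phase. On the height of the climb, the blind forecast of 50.0 kcal/mol for the barrier in electronic energy above the minimum at the reactant end of the path at B3LYP-D3(BJ)/def2-SVP in the gas phase lies 41.5 kcal/mol under the calculated value. The blind forecast that the transition state would be central holds: judged by how far the bond changes have come, the transition state is central.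

Do the bonds change together or one after the other? The forecast that the path would run in two stages does not hold: along the path the bonds change in one stage. Bond by bond, C5-C8 is half changed at 49% of the stretch of the path in which the bonds change; C6-C5 is half changed at 52% of that stretch; C6-N1 is half changed at 62% of that stretch. Turning to C5-C8 and C6-N1, the blind forecast that C5-C8 would change before C6-N1 along the path has the numbers leaning its way: they put C5-C8 ahead, though not by enough on every measure for a firm call.

Now look at C6-N1 on the way down. 75% into the stretch of the path in which the bonds change, the electronic energy at B3LYP-D3(BJ)/def2-SVP in the gas phase stands at 72.4 kcal/mol above the minimum at the reactant end of the path; C6-C5 is 1.59 Å long (bond order 0.91), C5-C8 is 2.32 Å long (0.07), C6-N1 is 1.82 Å long (0.37). The point at 75% of that stretch is not the path's end: its energy stands 43.4 kcal/mol above the minimum at the product end of the path. The calculation gives a reaction energy of 29.0 kcal/mol in electronic energy between the minima at the two ends of the path at B3LYP-D3(BJ)/def2-SVP in the gas phase.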